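`C[C:3]#[N+:7][CH2-:9].CS[C:8](C)=[CH2:1]>>CS[C@:8]1(C)[C:3](C)=[N:7][CH2:9][CH2:1]1`

`C[C:3]#[N+:7][CH2-:9].C[C:8](C=O)=[CH2:1]>>C[C:3]1=[N:7][CH2:9][CH2:1][C@:8]1(C)C=O`

The pair shown is made of two reactions of a single class: each time, from left to right as drawn, a 1,3-dipolar cycloaddition of a nitrile ylide to an alkene.

A single change separates the two drawings: the methylthio group of the methylthio member is a formyl group in the formyl member. On the left-hand side of each reaction stand two molecules: the nitrile ylide `[CH2-:9][N+:7]#[C:3]C`, common to both members, and an alkene, `[CH2:1]=[C:8](C)SC` in the methylthio member and `[CH2:1]=[C:8](C)C=O` in the formyl member. On the right-hand side stands one molecule with a five-membered ring that contains one nitrogen: `CS[C@@:8]1(C)[CH2:1][CH2:9][N:7]=[C:3]1C` in the methylthio member, `C[C:3]1=[N:7][CH2:9][CH2:1][C@:8]1(C)C=O` in the formyl member. In both members the right-hand side has two new bonds, C3-C8 and C9-C1, which close that ring. The double bond C8-C1 drops to a single bond, and the triple bond at C3 of the ylide is a double bond in the ring; no pair of atoms bonded on the left is parted on the right. The changed group sits on C8 on both sides, an atom whose bonds change: on the left an alkene carbon, on the right a ring carbon bonded to C3 and C1.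

Either member's reaction energy is a difference between the separate, relaxed molecules of the two sides: right-hand side less left-hand side; gas phase and electronic energy are common to the four reaction energies; reactants and products keep the structures optimised at B3LYP-D3(BJ)/def2-SVP, at whichever level their energy is computed; lower means further towards the negative; at 1.0 kcal/mol or less apart, two reaction energies are too close to call.

The methylthio member has a reaction energy of -72.7 kcal/mol at B3LYP-D3(BJ)/def2-SVP, the formyl member one of -66.6 kcal/mol: a difference of 6.1 kcal/mol, and the methylthio member lies lower.

At ωB97M-V/def2-TZVP the methylthio member shows a reaction energy of -78.6 kcal/mol, the formyl member one of -73.8 kcal/mol; the methylthio member's reaction energy is the lower of the two, by 4.8 kcal/mol.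

On paper, the formyl member's reaction forwards and the methylthio member's backwards add up to an exchange, whose energy is the formyl member's reaction energy less the methylthio member's.

The methylthio member's reaction energy shifts by -5.9 kcal/mol between B3LYP-D3(BJ)/def2-SVP and ωB97M-V/def2-TZVP; the formyl member's shifts by -7.2 kcal/mol; the difference between the two changes by 1.3 kcal/mol, from +6.1 kcal/mol to +4.8 kcal/mol.

The count for this class covers 328 pairs built from 315 reactions: one reaction energy shifts by 6.4 kcal/mol and a pair's difference by 0.5 kcal/mol (median sizes); in eight pairs out of ten the difference changes by 1.1 kcal/mol at most; of 225 pairs with a lower member at B3LYP-D3(BJ)/def2-SVP, that member is still the lower at ωB97M-V/def2-TZVP in 201, the other one in none, and the call is too close in 24; this pair is one of the pairs counted for the class.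

If a pair is a new one of this class, the difference at ωB97M-V/def2-TZVP can be put equal to the one at B3LYP-D3(BJ)/def2-SVP, a rule that is off by 1.1 kcal/mol or less eight times out of ten; the lower member stays the lower in 201 of 225 pairs that can be ranked; for a single reaction energy the median shift is 6.4 kcal/mol: at least twice a difference's 0.5 kcal/mol; the 1.1 kcal/mol reflects how the differences scatter, not how accurate either level is.

In this pair the difference changes by 1.3 kcal/mol, outside the rule's 1.1 kcal/mol; and the methylthio member keeps the lower reaction energy from B3LYP-D3(BJ)/def2-SVP to ωB97M-V/def2-TZVP.

How often such an estimate holds was counted on some computed cases of the class; for further cases it may hold less often.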